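Which end of `[CH:1]#[N+:9][CH2-:8]` joins which carbon of `C[C:6](C(F)F)=[CH2:3]`, and what does each pairing need?

That is a good question to take slowly, and the drawings already tell us a lot. Look at the groups around the reacting atoms. On the three-atom molecule, C1 carries one hydrogen and a triple bond to N9, and N9 bears the formal positive charge. On the other side of N9 sits C8, a methylene carbon with the formal negative charge. On the alkene, C3 is a bare methylene end with two hydrogens. C6, at the other end of the double bond, carries a methyl group and a difluoromethyl group.

C1 and C8 each need a new partner, and the alkene offers two carbons, so there are two ways to close the ring. Path 2 is drawn as `[CH:1]#[N+:9][CH2-:8].C[C:6](C(F)F)=[CH2:3]>>C[C@:6]1(C(F)F)[CH:1]=[N:9][CH2:8][CH2:3]1`. Here C1-C6 forms and C8-C3 forms, C6-C3 drops to a single bond, and C1-N9 drops from a triple to a double bond. Path 1 is drawn as `[CH:1]#[N+:9][CH2-:8].C[C:6](C(F)F)=[CH2:3]>>C[C@:6]1(C(F)F)[CH2:8][N:9]=[CH:1][CH2:3]1`. Here C1-C3 forms and C8-C6 forms, C3-C6 drops to a single bond, and C1-N9 drops from a triple to a double bond. Each product, `C[C@:6]1(C(F)F)[CH:1]=[N:9][CH2:8][CH2:3]1` on path 2 and `C[C@@:6]1(C(F)F)[CH2:3][CH:1]=[N:9][CH2:8]1` on path 1, has a five-membered ring. C6 stands bonded to C1 in the product of path 2 and to C8 in the product of path 1.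

Now hear what a forecaster guessed from the structures alone. The forecaster reasoned that C8 would be the nucleophilic end of the three-atom molecule, and that C1 would be the electrophilic end, but this is probably mistaken, as the nucleophilic end of a simple nitrile ylide is usually the nitrile carbon, here C1. The forecaster argued that the difluoromethyl group would draw electron density from the alkene, and that the empty orbital of the alkene would be concentrated on C3. On those premises, the forecaster judged that C8 meeting C3 and C1 meeting C6 would be the natural electronic match. The forecaster thought that the small end C1 should be the one to approach the substituted carbon C6. The forecaster expected that path 2 would have the lower barrier.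

For the energies, the level is ωB97M-V/def2-TZVP//B3LYP-D3(BJ)/def2-SVP in the gas phase, the energies are given in electronic energy and a barrier is counted from the separated molecules, unless something else is named. The blind forecast that path 2 would have the lower barrier does not hold: the barrier in electronic energy above the separated molecules at ωB97M-V/def2-TZVP//B3LYP-D3(BJ)/def2-SVP in the gas phase on path 1, 6.8 kcal/mol, and that on path 2, 6.8 kcal/mol, are about the same.

With those barriers in mind, let us walk each path up to its saddle point. Before reading the new bonds, note that charges are IAO charges and bond orders are Wiberg bond orders in the IAO basis, at B3LYP-D3(BJ)/def2-SVP. Take the pairing of C1 with C6 and of C8 with C3: the optimised structure has C1-C6 at 2.43 Å and C8-C3 at 2.49 Å at the transition state of path 2. C8-C3 and C1-C6 are about equally far along at the transition state of path 2. Now the other pairing, C1 with C3 and C8 with C6: its optimised structure has C1-C3 at 2.37 Å and C8-C6 at 2.53 Å at the transition state of path 1. At the transition state of path 1, C1-C3 and C8-C6 are about equally far along. As for the position of these saddle points along the way, the transition state is early in both paths.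

Now lay the two barriers side by side: the barrier in electronic energy above the separated molecules at ωB97M-V/def2-TZVP//B3LYP-D3(BJ)/def2-SVP in the gas phase of path 2 and that of path 1 lie 0.0 kcal/mol apart, which counts as about the same. Path 1 and path 2 lie too close to name a winner.

What, then, can we say about the two saddle points themselves? At the two ends of the three-atom molecule, the two paths are about the same in the charge on C1 and the charge on C8, all at the transition state. Turn next to the alkene carbons, C3 and C6. The calculation places -0.28 e on C3 at the transition state of path 1 and -0.06 e on C6. On the other pairing it places -0.32 e on C3 at the transition state of path 2 and -0.02 e on C6.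

Each path ends in its own ring, so the two products can be compared as well. The reaction energy in electronic energy between the separate, relaxed molecules of the two sides at ωB97M-V/def2-TZVP//B3LYP-D3(BJ)/def2-SVP in the gas phase on path 2, -75.9 kcal/mol, is higher than that on path 1, -77.1 kcal/mol.

The two barriers can also be read at the level that gave the geometries: the barrier in electronic energy above the separated molecules at B3LYP-D3(BJ)/def2-SVP in the gas phase on path 1, 3.6 kcal/mol, and that on path 2, 4.0 kcal/mol, are about the same.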